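Which bonds have to be made and broken in `F[C:1]([CH:5]=[CH2:7])=[CH2:9].C1CC1[CH:8]=[O:4]>>F[C:1]1=[CH:5][CH2:7][O:4][C@H:8](C2CC2)[CH2:9]1`? The step drawn here, read from left to right, is a hetero-Diels-Alder reaction of a diene with a heterodienophile.

Two bonds form, C9-C8 and C7-O4. No link between two atoms is lost entirely: C9-C1 drops to a single bond, C5-C7 drops to a single bond, and C8-O4 drops to a single bond. C1-C5 rises to a double bond.

What does each molecule bring to these atoms? The diene `[CH2:7]=[CH:5][C:1](=[CH2:9])F` is a chain of four carbons in the order C9, C1, C5, C7, with a double bond at each end of the chain. C1 carries the fluorine and C5 carries one hydrogen, while C9 and C7 are the two methylene ends. The heterodienophile `[O:4]=[CH:8]C1CC1` is an aldehyde: C8 carries one hydrogen and a cyclopropyl group, and it is double-bonded to O4.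

How do the ends pair up? C9, the methylene end beside the fluorine-bearing C1, bonds to the aldehyde carbon C8. C7, the methylene end beside C5, bonds to the oxygen O4.

What is new in the product `F[C:1]1=[CH:5][CH2:7][O:4][C@H:8](C2CC2)[CH2:9]1`? It has a six-membered ring of five carbons and one oxygen, and the one double bond of that ring lies between C1 and C5. The fluorine now sits on a ring alkene carbon, and O4 is a ring ether oxygen between C7 and C8. C8 bears hydrogen, the cyclopropyl group, O4 and C9, and the product is drawn with a single configuration at that centre.

On geometries from B3LYP-D3(BJ)/def2-SVP throughout: electronic energies in the gas phase, with barriers from the separated molecules. At B3LYP-D3(BJ)/def2-SVP this step's barrier is 22.6 kcal/mol, at B3LYP-D3(BJ)/def2-TZVP 25.9 kcal/mol: a move by +3.3 kcal/mol. The class's own record, 638 steps computed alike: a median move of +3.9 kcal/mol, eight of ten from +3.0 kcal/mol to +4.9 kcal/mol: this step lies inside that span. The barrier at B3LYP-D3(BJ)/def2-SVP with the class's median added came within 1.0 kcal/mol of the barrier at B3LYP-D3(BJ)/def2-TZVP in eight of ten or more of these steps: allow for as much on a next step of the class. This step's own sum, 26.5 kcal/mol, misses its barrier at B3LYP-D3(BJ)/def2-TZVP by 0.6 kcal/mol: within the allowance.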